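Bonds to make and break, read off `N#Cc1cccc([C:5]#[N+:3][N-:7][C:1](c2ccccc2)=[O:2])c1>>N#Cc1cccc(-[c:5]2[n:3][n:7][c:1](-c3ccccc3)[o:2]2)c1`: C5-O2 has to be made; nothing has to be broken outright; C5-N3, C1-O2 and N7-C1 stay in place and change order.

The step drawn here, read from left to right, is a ring closure of an N-acyl nitrile imine to a 1,3,4-oxadiazole.

Start with the reactant, an open chain running C5, N3, N7, C1, O2. C5 is the carbon of the nitrile end, triple-bonded to N3. N3 carries the formal plus charge, and its neighbour N7 carries the formal minus charge. N7 has a single bond to C1, and C1 is a carbonyl carbon, double-bonded to O2. C5 and O2, the two atoms of the new bond, are the two ends of that chain, and both belong to the one molecule.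

Beyond the chain there are two aryl groups. C5 bears a benzene ring with a cyano group meta to the point of attachment. That cyano group is a spectator: none of its bonds is among the changes. C1 bears a phenyl ring with no substituent. N3 and N7 bear no substituent at all, each being bonded only to its neighbours in the chain.

In the product, C5-O2 closes a five-membered ring of C5, N3, N7, C1 and O2, and the formal charges are gone. Written with localised bonds, C5-N3 is a double bond in place of the triple bond, N7-C1 rises to a double bond and C1-O2 drops to a single bond. O2 is now a ring oxygen between two carbons, and C5 and C1 each keep their aryl group.

B3LYP-D3(BJ)/def2-SVP for energies, geometries and harmonic frequencies alike, an ideal gas at 298.15 K and 1 atm; in this class one molecule passes through the saddle point, and barriers count from the reactant at its lowest located minimum. The Gibbs free energy of activation is the electronic barrier plus the changes in zero-point energy and thermal enthalpy, plus the entropy term, which is minus the temperature times the change in entropy. A correction of +0.7 kcal/mol leads from 6.3 kcal/mol in electronic energy to 7.0 kcal/mol in free energy. By itself the entropy term is +1.7 kcal/mol: on one molecule's way to the saddle point, translation and nearly all rotation stay as they were. Four in five of 97 counted reactions of the class show a correction from +0.4 kcal/mol to +1.4 kcal/mol, median +0.8 kcal/mol; here it lies inside that range. What to try on a further reaction of the class: add 0.8 kcal/mol, allow a margin of 0.6 kcal/mol; at least four cases in five stayed inside that. For this reaction the sum is 7.1 kcal/mol, the computed barrier 7.0 kcal/mol: a gap of 0.1 kcal/mol, inside the margin.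

How often such an estimate holds was counted on some computed cases of the class; for further cases it may hold less often.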